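Start with what sits on the reacting atoms in `[CH3:5][OH:6].C[C@H](c1ccccc1F)[CH:4]=[O:2]>>[CH2:5]=[O:6].C[C@H](c1ccccc1F)[CH2:4][OH:2]`. In methanol, C5 carries three hydrogens, one of them H5, and a single bond to O6, and O6 carries H6. That molecule has nothing else on it. In the aldehyde, C4 carries one hydrogen, a double bond to O2 and one carbon neighbour, and O2 carries no hydrogen. The carbon neighbour is a stereocentre bearing a methyl group, a hydrogen and a fluorinated benzene ring. The ring has six carbons, and the fluorine stands ortho to the point where the ring is attached. The step drawn here, read from left to right, is an uncatalysed transfer of two hydrogens from an alcohol to a carbonyl group.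

Two bonds break in methanol, one at carbon and one at oxygen. The H5-C5 bond breaks, and H5 ends up on the carbonyl carbon, where the new H5-C4 bond forms. The O6-H6 bond breaks, and H6 ends up on the carbonyl oxygen, where the new H6-O2 bond forms. Within methanol, C5-O6 rises to a double bond. Within the aldehyde, C4-O2 drops to a single bond. Methanol becomes formaldehyde, `[CH2:5]=[O:6]`, in which C5 now bears two hydrogens and O6 bears none. The aldehyde becomes the primary alcohol `C[C@@H]([CH2:4][OH:2])c1ccccc1F`, in which C4 now bears two hydrogens, one of them the former H5, and O2 bears the former H6. The methyl group, the fluorinated ring and the stereocentre next to C4 are drawn the same on both sides.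

Counted from the separated molecules: electronic energies, gas phase, geometries from B3LYP-D3(BJ)/def2-SVP throughout. 21.6 kcal/mol at B3LYP-D3(BJ)/def2-SVP, 26.6 kcal/mol at B3LYP-D3(BJ)/def2-TZVP: this step's barrier moves by +5.0 kcal/mol between the two. Among the 92 steps of its class computed alike the median move is +5.5 kcal/mol; between +4.6 kcal/mol and +6.2 kcal/mol lie eight of ten: this step lies inside that span. The barrier at B3LYP-D3(BJ)/def2-SVP with the class's median added came within 0.9 kcal/mol of the barrier at B3LYP-D3(BJ)/def2-TZVP in eight of ten or more of these steps: allow for as much on a next step of the class. For this step too the sum came within the allowance: 27.1 kcal/mol, 0.5 kcal/mol from its barrier at B3LYP-D3(BJ)/def2-TZVP; without the median added the miss is 5.0 kcal/mol; this step is itself among the 92 steps counted.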